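`C=C/[CH:9]=[N+:3](/C)[CH2-:5].OC[C:8]#[CH:7]>>C=C[C@H:9]1[N:3](C)[CH2:5][CH:7]=[C:8]1CO`

`C=C/[CH:9]=[N+:3](/C)[CH2-:5].CO[C:8]#[CH:7]>>C=C[C@@H:9]1[N:3](C)[CH2:5][CH:7]=[C:8]1OC`

Taken from left to right as drawn, the one reaction is a 1,3-dipolar cycloaddition of an azomethine ylide to an alkyne and so is the other.

A single group on C8 separates the two reactions: the hydroxymethyl member has a hydroxymethyl group at that atom, the methoxy member a methoxy group. In the hydroxymethyl member a carbon of the group is bonded to C8 and the oxygen stands one atom further off; in the methoxy member the oxygen itself is bonded to C8, with the methyl carbon beyond it. The left-hand side of each reaction holds two molecules, an azomethine ylide and an alkyne. In the ylide C9-N3 is drawn as a double bond, N3 carries a positive formal charge and C5 a negative one; in the alkyne C8-C7 is a triple bond with a hydrogen on C7. The right-hand side holds one molecule, a five-membered ring of C9, N3, C5, C7 and C8 with no formal charges. Both members have two new bonds there, C9-C8 and C5-C7. C9-N3 drops to a single bond and C8-C7 drops to a double bond; no link between two atoms is gone. The group sits on C8, an atom whose bonds change, on both sides: on the right-hand side C8 is a ring carbon, bonded to C9 and doubly bonded to C7.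

The four numbers rest on the structures optimised in the gas phase; a reaction energy is, for both members, the difference between the separate, relaxed molecules of the two sides, left-hand side subtracted from right-hand side; what is compared throughout is the electronic reaction energy at B3LYP-D3(BJ)/def2-SVP; two reaction energies within 1.0 kcal/mol of each other are too close to call; otherwise the more negative one is named as the lower. Taken in the gas phase, the reaction energy is -79.6 kcal/mol in the hydroxymethyl member's case and -87.3 kcal/mol in the methoxy member's: the methoxy member is lower in reaction energy by 7.7 kcal/mol. For the reaction energy in a conductor-like polarizable continuum model of acetonitrile the calculation returns -75.2 kcal/mol for the hydroxymethyl member and -82.6 kcal/mol for the methoxy member, so that the methoxy member lies 7.4 kcal/mol lower. The difference, the methoxy member's reaction energy less the hydroxymethyl member's, is what a formal exchange would cost or give: the methoxy member's reaction forwards together with the hydroxymethyl member's backwards. Putting the conductor-like model of acetonitrile in place of the gas phase shifts the hydroxymethyl member's reaction energy by +4.4 kcal/mol and the methoxy member's by +4.7 kcal/mol; the difference between the two changes by 0.3 kcal/mol, from -7.7 kcal/mol to -7.4 kcal/mol. For this class the count runs over 545 pairs, which draw on 374 reactions: the median sizes are 4.2 kcal/mol for the shift of a reaction energy and 0.8 kcal/mol for the change of a difference; in eight pairs out of ten the change stays at 1.5 kcal/mol or less; a lower member is named in the gas phase in 468 pairs; in the conductor-like model of acetonitrile that member stays lower in 444, gives way in none, and the call is too close in 24; that count includes this pair. On a further pair from this class, carry the difference in the gas phase over unchanged; eight times out of ten the difference in the conductor-like model of acetonitrile lies within 1.5 kcal/mol of that; in 444 of the 468 ranked pairs the lower member stays the same; for a single reaction energy the median shift is 4.2 kcal/mol, two times the difference's 0.8 kcal/mol or more; whether the continuum model is right in itself, these counts do not say. Carried over unchanged, this pair's difference would be off by 0.3 kcal/mol, within the 1.5 kcal/mol allowed; in the gas phase as in the conductor-like model of acetonitrile, the lower reaction energy belongs to the methoxy member.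

How often such an estimate holds was counted on some computed cases of the class; for further cases it may hold less often.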